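What can be read off the drawing before any number is asked for? The fluoro member is drawn as `C[C:6](=[CH2:2])[C:4](F)=[CH2:5].FC[CH:8]=[O:9]>>C[C:6]1=[C:4](F)[CH2:5][O:9][C@H:8](CF)[CH2:2]1`. The diene `[CH2:2]=[C:6](C)[C:4](=[CH2:5])F` is common to both members, with a fluorine on C4 and a methyl group on C6. The aldehyde `[O:9]=[CH:8]CF` offers its carbonyl carbon C8 and its oxygen O9. Two bonds form, C2-C8 and C5-O9, and they close a six-membered ring that contains the oxygen. C2-C6 and C4-C5 drop to single bonds, C8-O9 drops to a single bond, and C6-C4 rises to a double bond.

In the second member the aldehyde is `[O:9]=[CH:8]Cc1cc(F)cc(F)c1`. What has been changed, then, and where does it sit? The change lies on the carbon joined to C8, one atom away from a reacting centre. That carbon bears a fluorine in the fluoro member and a 3,5-difluorophenyl ring in the other.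

What should such a change do? The forecaster reasoned that a fluorine so placed would pull electron density from C8 and make the carbonyl more electrophilic. The forecaster expected the ring to act from further off and thought the methylene between would damp its pull. The forecaster judged that the direct pull would outweigh any noncovalent contact from the remote ring, and that the fluoro member should have the lower barrier.

The level is ωB97M-V/def2-TZVP//B3LYP-D3(BJ)/def2-SVP in the gas phase, the energies are given in electronic energy and a barrier is counted from the separated molecules, unless something else is named. Turning to the two barriers, the blind forecast that the fluoro member would have the lower barrier holds: the barrier in electronic energy above the separated molecules at ωB97M-V/def2-TZVP//B3LYP-D3(BJ)/def2-SVP in the gas phase for the fluoro member, 23.9 kcal/mol, is lower than that for the 3,5-difluorophenyl member, 25.3 kcal/mol. On the size of the gap, the blind forecast of 2.0 kcal/mol for the gap by which the fluoro member would lie below the other, both barriers taken in electronic energy above the separated molecules at ωB97M-V/def2-TZVP//B3LYP-D3(BJ)/def2-SVP in the gas phase, came out 0.6 kcal/mol too large, which counts as a hit. From one member to the other, the barrier in electronic energy above the separated molecules at ωB97M-V/def2-TZVP//B3LYP-D3(BJ)/def2-SVP in the gas phase of the 3,5-difluorophenyl member lies 1.4 kcal/mol above that of the fluoro member.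

A number for each barrier says nothing yet about the structures at the top of the path, and those have to be inspected too. Bond orders are Wiberg bond orders in the IAO basis, at B3LYP-D3(BJ)/def2-SVP. How far has each forming bond come? The change stands beside C8, and the bond to ask about is C2-C8, set against C5-O9. In the calculation, at the transition state of the fluoro member, C5-O9 is less advanced than C2-C8. C2-C8 is further along than C5-O9 at the transition state of the 3,5-difluorophenyl member.

Do the extents of bond change separate the two members? The two members are about the same in the mean share of their change in bond order that the two forming bonds have made, the share of its change in bond order that C2-C8 has made, the share of its change in bond order that C5-O9 has made and the synchronicity, all at the transition state. Where on the path does each transition state stand? The transition state is central in both members.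

And where does the step end? The reaction energy in electronic energy between the separate, relaxed molecules of the two sides at ωB97M-V/def2-TZVP//B3LYP-D3(BJ)/def2-SVP in the gas phase for the 3,5-difluorophenyl member, -27.2 kcal/mol, is higher than that for the fluoro member, -29.1 kcal/mol.

One question is left for a sceptic: what do the two barriers look like under the method that built the geometries? The barrier in electronic energy above the separated molecules at B3LYP-D3(BJ)/def2-SVP in the gas phase for the fluoro member, 16.7 kcal/mol, and that for the 3,5-difluorophenyl member, 17.6 kcal/mol, are about the same.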